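Look at the drawing, everyone: in `C[CH2:2][C:6]Cl>>C/[CH:2]=[CH:6]/Cl`, H2-C2 has to break and H2-C6 has to form. As drawn, from left to right, this step is a 1,2-shift of hydrogen in a singlet carbene.

What can you read off the left side? C2 carries the methyl group, H2 and one further hydrogen, and it is joined to C6. C6 carries the chlorine and holds no hydrogen at all. On the right side, the former H2 is bonded to C6, C2 keeps its methyl group and its remaining hydrogen, and C2-C6 rises to a double bond. So one hydrogen moves between two neighbouring carbons, and every other atom keeps its partners.

That leaves you with some open questions. Where does H2 stand at the transition state, nearer to C2 or nearer to C6? What happens to the link between the two carbons? Which way does charge shift as the hydrogen crosses? And how high is the pass?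

Begin with the distances at the two ends of the path. The calculation has an H2-C2 distance of 1.12 Å at the reactant end of the path and an H2-C6 distance of 1.09 Å at the product end of the path. Now the crossing itself: the optimised structure has 1.32 Å for H2-C6 and 1.30 Å for H2-C2 at the transition state.

Distances alone leave the progress of each bond open, and you need a measure for it. Charges are IAO charges and bond orders are Wiberg bond orders in the IAO basis, at B3LYP-D3(BJ)/def2-SVP. How far has each bond come? The migrating hydrogen shows a bond order of 0.45 for H2-C6 at the transition state and a bond order of 0.46 for H2-C2. H2-C6 has covered 45% of the way to its product bond order, and H2-C2 has covered 47% of the way to its product bond order. The two forming and breaking bonds have made 46% of their change in bond order on average, with a synchronicity of 0.97 at the transition state.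

And the carbon-carbon link, drawn double on the right? Here the calculation has a bond order of 1.46 for C2-C6 at the transition state. The transition state is central, and along the path the bonds change in one stage.

Which way does charge shift? Set each carbon beside itself. Compare C2 with a charge of -0.25 e at the reactant end of the path and C2 with a charge of -0.10 e at the transition state. For the carbon receiving the hydrogen, compare C6 with a charge of -0.14 e at the reactant end of the path and C6 with a charge of -0.28 e at the transition state.

Now, how high is the pass? Unless something else is named, an energy here is an electronic energy with zero-point energy at ωB97X-D/def2-TZVP on geometries from B3LYP-D3(BJ)/def2-SVP in the gas phase, and a barrier is counted from the minimum at the reactant end of the path. With the saddle point and the minima on both sides kept as optimised at B3LYP-D3(BJ)/def2-SVP, the barrier in electronic energy with zero-point energy above the minimum at the reactant end of the path in the gas phase comes to 7.4 kcal/mol at B3LYP-D3(BJ)/def2-SVP, 8.6 kcal/mol at B3LYP/6-31G(d), 7.1 kcal/mol at M06-2X/6-31G(d), 6.8 kcal/mol at ωB97X-D/6-311+G(d,p) and 7.1 kcal/mol at ωB97X-D/def2-TZVP.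

What happens once a continuum surrounds the molecule? Going from the gas phase to the SMD (solvation model based on density) continuum model of acetonitrile at B3LYP-D3(BJ)/def2-SVP, in electronic energy, lowers the barrier, counted from the reactant at its lowest located minimum, by 2.9 kcal/mol. Going from the gas phase to the SMD (solvation model based on density) continuum model of toluene at B3LYP-D3(BJ)/def2-SVP, in electronic energy, lowers the barrier, counted from the reactant at its lowest located minimum, by 1.5 kcal/mol.

And where does the step end? The path closes with a -58.4 kcal/mol reaction energy in electronic energy with zero-point energy between the minima at the two ends of the path at ωB97X-D/def2-TZVP//B3LYP-D3(BJ)/def2-SVP in the gas phase.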